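Which bonds have to be made and broken in `C[C:7]1=[C:5](c2ccc(F)cc2)[CH2:4][CH:8]=[CH:2][CH2:10]1>>C[c:7]1[c:5](-c2ccc(F)cc2)[cH:4][cH:8][cH:2][cH:10]1.[H][H]`? The step drawn here, read from left to right, is a loss of dihydrogen from a cyclohexa-1,4-diene to an arene. One bond is new on the product side, H4-H10, and two are gone, H4-C4 and C10-H10. What do you have on the left? One molecule, built on a six-membered carbon ring that holds two double bonds. Those double bonds are C5-C7 and C2-C8, and the ring atoms between them, C4 and C10, are methylene carbons standing opposite each other. What else sits next to those two carbons? C4 is bonded to C5, which carries a para-fluorophenyl group, and to C8, which carries one hydrogen. C10 is bonded to C7, which carries a methyl group, and to C2, which carries one hydrogen. And on the right? Two molecules. One is dihydrogen, made of H4 and H10. The other is a biaryl, whose central ring is now an arene ring. Each of C4 and C10 carries one hydrogen there. The drawn double bonds of the left side are gone from that ring, and all six of its ring bonds are arene bonds.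

Reaction energies are differences between the separate, relaxed molecules of the two sides; electronic energies in the gas phase are used throughout; the geometries come from B3LYP-D3(BJ)/def2-SVP and stay the same at both levels. From B3LYP-D3(BJ)/def2-SVP to B3LYP-D3(BJ)/def2-TZVP this step's reaction energy goes from -1.2 kcal/mol to -3.0 kcal/mol; the shift is -1.8 kcal/mol. For this class (117 counted steps), shifts run from -2.1 kcal/mol to -1.6 kcal/mol in eight cases of ten, with a median of -1.9 kcal/mol; among those counted, this step lies inside that span. For a further step in this class, take 1.9 kcal/mol off the value at B3LYP-D3(BJ)/def2-SVP, and the result estimates that step's reaction energy at B3LYP-D3(BJ)/def2-TZVP, allowing 0.3 kcal/mol (how far that span reaches from its median); it is the shift's spread that the margin measures: how near either level comes to the true value is another matter. Worked on this step, -1.2 kcal/mol less 1.9 kcal/mol makes -3.1 kcal/mol, against -3.0 kcal/mol at B3LYP-D3(BJ)/def2-TZVP; the difference, 0.1 kcal/mol, is inside the margin.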